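How high is the barrier when this open chain closes to a ring, and what should I allow for on a next step of the same kind?

Start from the groups on the reacting atoms in `C[C:2]#[N+:9][N-:6]/[CH:7]=[N:8]/C(F)F>>C[c:2]1[n:9][n:6][cH:7][n:8]1C(F)F`: a methyl group sits on C2, a difluoromethyl group sits on N8, and C7 carries one hydrogen. As drawn, from left to right, this step is a ring closure of an N-imidoyl nitrile imine to a 4H-1,2,4-triazole. In the reactant, C2 is triple-bonded to N9, which carries the formal positive charge, and N9 is joined to N6, which carries the formal negative charge. N6 is singly bonded to C7, and C7 is double-bonded to N8. The product `C[c:2]1[n:9][n:6][cH:7][n:8]1C(F)F` is a five-membered ring with no formal charges. Its new bond is C2-N8, which joins the carbon bearing the methyl group to the nitrogen bearing the difluoromethyl group. N6-C7 rises to a double bond, C7-N8 drops to a single bond, and C2-N9 is now drawn double.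

Gas phase, electronic energies, barriers from the reactant at its lowest located minimum; the geometries come from B3LYP-D3(BJ)/def2-SVP. This step's barrier is 7.8 kcal/mol at B3LYP/def2-SVP and 6.6 kcal/mol at B3LYP-D3(BJ)/def2-SVP: it moves by -1.2 kcal/mol. In its class, 33 steps computed alike, the same change comes to -1.4 kcal/mol in the median and to between -1.7 kcal/mol and -1.2 kcal/mol in eight of ten: this step lies at the upper edge of that span. What carries over to a next step computed alike is the barrier at B3LYP/def2-SVP plus the class's median, with an allowance of 0.3 kcal/mol, as an estimate of the barrier at B3LYP-D3(BJ)/def2-SVP: the sum lay that near in eight of ten or more of the steps counted. With nothing added this step's barrier at B3LYP/def2-SVP lies 1.2 kcal/mol from the one at B3LYP-D3(BJ)/def2-SVP; the class's median brings it to 6.4 kcal/mol, which is 0.2 kcal/mol off: within the allowance. The 33 steps counted include this step.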